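Notes to self on one group change. The pentafluorophenyl member is drawn as `C[C@@H:1](c1c(F)c(F)c(F)c(F)c1F)[OH:8].COC[CH:7]=[O:2]>>C[C:1](c1c(F)c(F)c(F)c(F)c1F)=[O:8].COC[CH2:7][OH:2]`, and the cyclobutyl member as `C[C@H:1](C1CCC1)[OH:8].COC[CH:7]=[O:2]>>C[C:1](C1CCC1)=[O:8].COC[CH2:7][OH:2]`. In both, C1 carries a methyl group, the hydroxyl oxygen O8 with its H8, the hydrogen H1 and the varied group. The partner is the aldehyde `COC[CH:7]=[O:2]`, with C7 as its carbonyl carbon and O2 as its carbonyl oxygen. The varied group sits directly on C1, a reacting atom, and the two members differ in that group alone. Reading the drawing: H1-C1 breaks and H1-C7 forms, O8-H8 breaks and H8-O2 forms. C1-O8 rises to a double bond and C7-O2 drops to a single bond.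

The forecaster reasoned that H1 would move as a hydride and leave partial positive character on C1. The forecaster expected the cyclobutyl group to stabilise that carbon by mild donation. The forecaster expected the pentafluorophenyl ring to pull electrons away from C1 and make H1 less hydridic. The forecaster reasoned that the ring would help the proton half, and that the hydride motion would outweigh this. The forecaster concluded that the cyclobutyl member would have the lower barrier, and it guessed how wide the gap would be.

Unless something else is named, barriers are counted from the separated molecules and given in electronic energy, in the gas phase, at ωB97M-V/def2-TZVP//B3LYP-D3(BJ)/def2-SVP. On the direction, the blind forecast that the cyclobutyl member would have the lower barrier holds: the barrier in electronic energy above the separated molecules at ωB97M-V/def2-TZVP//B3LYP-D3(BJ)/def2-SVP in the gas phase for the cyclobutyl member, 21.9 kcal/mol, is lower than that for the pentafluorophenyl member, 27.8 kcal/mol. The blind forecast of 3.0 kcal/mol for the gap by which the cyclobutyl member would lie below the other, both barriers taken in electronic energy above the separated molecules at ωB97M-V/def2-TZVP//B3LYP-D3(BJ)/def2-SVP in the gas phase, came out 2.9 kcal/mol too small.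

Setting the pair side by side, the barrier in electronic energy above the separated molecules at ωB97M-V/def2-TZVP//B3LYP-D3(BJ)/def2-SVP in the gas phase of the pentafluorophenyl member lies 5.9 kcal/mol above that of the cyclobutyl member.

Now the transition states. Bond orders are Wiberg bond orders in the IAO basis, at B3LYP-D3(BJ)/def2-SVP. The varied group stands on C1. The two bonds to ask about are H1-C1 and H1-C7. At the transition state of the cyclobutyl member, H1-C1 and H1-C7 are about equally far along, and H1-C1 and H1-C7 are about equally far along at the transition state of the pentafluorophenyl member. Then the proton H8, which travels between O8 and O2. At the transition state of the cyclobutyl member, H8-O2 and O8-H8 are about equally far along, and H8-O2 and O8-H8 are about equally far along at the transition state of the pentafluorophenyl member.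

Across the pair, the two members are about the same in the H1-C7 distance, the H8-O2 distance, the H1-C1 distance, the O8-H8 distance, the mean share of their change in bond order that the four forming and breaking bonds have made and the synchronicity, all at the transition state. The transition state is central in both members.

At the far end of the step, the reaction energy in electronic energy between the separate, relaxed molecules of the two sides at ωB97M-V/def2-TZVP//B3LYP-D3(BJ)/def2-SVP in the gas phase for the pentafluorophenyl member, -3.7 kcal/mol, is higher than that for the cyclobutyl member, -8.5 kcal/mol.

Back to the barriers once more: the barrier in electronic energy above the separated molecules at B3LYP-D3(BJ)/def2-SVP in the gas phase for the cyclobutyl member, 13.4 kcal/mol, is lower than that for the pentafluorophenyl member, 17.3 kcal/mol.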